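I begin with what the forecaster had in view. It had the two reactants, `C=N[CH:4]=[O:5]` and `[CH3:8][CH:1]=[CH2:7]`, and the product `C=N[CH:4]1[O:5][CH2:7][CH2:1][CH2:8]1`. It was told which bonds change, and at which level and in which medium the numbers were wanted. It had no number of the calculation. I put myself in the same seat and read the drawings.

Propene carries a methyl carbon, C8, a middle carbon, C1, and a terminal carbon, C7. The other reactant has a carbonyl group, C4 and O5, and C4 bears the imine nitrogen. In the product I find a ring of five atoms: C4, O5, C7, C1 and C8. I list what that takes. C8-C4 forms. C7-O5 forms. C8-H8 breaks. C1-H8 forms. C4-O5 drops to a single bond. C1-C7 drops to a single bond. The imine double bond is drawn the same on both sides. With H8 counted in, the reacting atoms make a ring of six at the transition state.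

Now the forecaster's reasoning. The forecaster pictured an ene-type hydrogen shift joined to a cycloaddition of the carbonyl group. It reasoned that the hydrogen goes to the unusual end for an ene process, so that no cyclic stabilisation would help the transition state. The forecaster thought that the reorganisation would be concentrated on C8 and C1. It reasoned that C8 should give up a hydrogen while it builds a bond to carbon, and that C1 should take the hydrogen while it rehybridises. In the forecaster's view the imine nitrogen would make C4 a weaker acceptor for C8. It thought that the oxygen would have to bend toward C7. The forecaster concluded that the barrier would be very high, above that of a simple cycloaddition. It expected C7-O5 to be long and only partly formed. It expected C8-H8 to be substantially stretched, with H8 expected somewhere between its two carbons. The forecaster judged that breaking and forming should both be advanced with none complete, so that the transition state should be central.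

I turn to the saddle point and take geometry before anything else. The calculation gives lengths of 1.19 Å for C1-H8 and 2.25 Å for C8-C4 and 2.48 Å for C7-O5 and 1.54 Å for C8-H8 at the transition state. For what follows I fix my terms: charges are IAO charges and bond orders are Wiberg bond orders in the IAO basis, at B3LYP-D3(BJ)/def2-SVP on the data set's geometries. On the hydrogen that changes carbons: C8-H8 has made 72% of its change in bond order at the transition state, and C1-H8 has made 63% of its change in bond order. On the two ring-closing bonds: C8-C4 has made 29% of its change in bond order, and C7-O5 has made 20% of its change in bond order. I set the two bonds to H8 beside the carbon-carbon bond: at the transition state, C8-H8 is further along than C8-C4, and at the transition state, C8-C4 is less advanced than C1-H8. The same check for the bond to oxygen: at the transition state, C7-O5 is less advanced than C8-H8, and at the transition state, C7-O5 is less advanced than C1-H8. Over all four: on average the four forming and breaking bonds stand at 46% of their change in bond order at the transition state. For the two double bonds the calculation gives a bond order of 1.63 for C4-O5 and a bond order of 1.40 for C1-C7. I look at the charges on the two atoms that close the carbon-carbon bond. The calculation gives a charge of -0.32 e on C8 and a charge of 0.26 e on C4.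

Now I need energies, and a convention for them: energies are given in electronic energy at B3LYP-D3/TZVP in the gas phase, unless something else is named, and a barrier is counted from the separate reactants, each as the data set optimised it on its own. Bond orders and charges are ours, at B3LYP-D3(BJ)/def2-SVP on the geometries of the RGD1 data set; the energies are that set's own, at B3LYP-D3/TZVP; the set assigned the saddle point to this reaction with a trained classifier, and it reports no path followed from it at a DFT level. For the climb the calculation gives a barrier in electronic energy at B3LYP-D3/TZVP in the gas phase (above the separate reactants, each as the data set optimised it on its own) that comes to 71.6 kcal/mol. For the balance between the two sides it gives a reaction energy of -13.3 kcal/mol in electronic energy at B3LYP-D3/TZVP in the gas phase (between the molecules of the two sides, each as the data set optimised it on its own). For the way back it gives a reverse barrier of 84.9 kcal/mol in electronic energy at B3LYP-D3/TZVP in the gas phase (above the product as the data set optimised it on its own).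

I go through the verdicts one at a time. On the barrier: the blind forecast of 72.0 kcal/mol for the barrier in electronic energy at B3LYP-D3/TZVP in the gas phase (above the separate reactants, each as the data set optimised it on its own) lies 0.4 kcal/mol over the calculated value and counts as a hit. On the bond to oxygen: the blind forecast of 2.05 Å for C7-O5 at the transition state is 0.43 Å shorter than the calculated value. On the breaking bond to hydrogen: the forecast of 1.45 Å for C8-H8 is 0.09 Å shorter than the calculated value and counts as a hit. On the position of the saddle point: the blind forecast that the transition state would be central holds: the saddle point is central.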